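`COC(=O)[C:2]#[N+:9][N-:6]C.C1C[C:7](=[O:8])C1`

Two groups stand out on the left side: a methyl ester group sits on C2 of `COC(=O)[C:2]#[N+:9][N-:6]C` and a methyl group on N6, with N9 between those two atoms. The partner, `C1C[C:7](=[O:8])C1`, is cyclobutanone: C7 is its carbonyl carbon, bonded to two methylene carbons of the four-membered ring, and O8 is its carbonyl oxygen. The right side is `COC(=O)[C:2]1=[N:9][N:6](C)[C:7]2(CCC2)[O:8]1`. As drawn, from left to right, this step is a 1,3-dipolar cycloaddition of a nitrile imine to a carbonyl group. In the left-hand molecule C2-N9 is drawn as a triple bond, N9 bears a formal plus charge and N6 a formal minus charge. On the product side two bonds are new, C2-O8 and N6-C7, and the formal charges are gone. O8-C7 drops to a single bond, and C2-N9 is drawn as a double bond. The new ring has five members: C2, N9, N6, C7 and O8. C7, the former carbonyl carbon, now carries O8 and N6 and belongs to the four-membered ring as well, making it the one atom shared by both rings. By reaction energy is meant the difference between the separate, relaxed molecules of the two sides; both levels are run on one set of geometries, from B3LYP-D3(BJ)/def2-SVP; the comparison is of electronic energies in the gas phase. From M06-2X/def2-TZVP to ωB97M-V/def2-TZVP this step's reaction energy goes from -51.2 kcal/mol to -53.2 kcal/mol; that is a shift of -2.0 kcal/mol. In this class, with 67 steps counted, the median shift is -2.0 kcal/mol and eight of ten fall between -2.9 kcal/mol and -1.3 kcal/mol; among those counted, this step lies inside that span. For a further step of this class, its reaction energy at M06-2X/def2-TZVP less 2.0 kcal/mol stands for the one at ωB97M-V/def2-TZVP; 0.9 kcal/mol is the margin (how far that span reaches from its median); such a margin covers the move from one level to the other and says nothing of the error left at the second. On this step -51.2 kcal/mol less 2.0 kcal/mol gives -53.2 kcal/mol, which is the value computed at ωB97M-V/def2-TZVP to the tenth.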